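Student: How high is the barrier of `O=[S:1]1(=O)[CH2:6][C:4](F)=[CH:9][C@H:3]1c1ccccc1>>O=[S:1]=O.F[C:4](=[CH2:6])/[CH:9]=[CH:3]\c1ccccc1`, and what does its transition state look like?

Tutor: Start where a forecaster working blind started. It saw the structures, the bonds that change, the level, the medium and the question, and it saw no number of the calculation. You can read the same drawing, so keep it in view and trace each label from left to right. The reactant is a five-membered ring. S1 carries two oxygens and is bonded to C6 and C3. C6 is a methylene, C4 bears the fluorine, C9 is joined to C4 by the double bond, and C3 bears the phenyl group. On the right stand sulfur dioxide, `O=[S:1]=O`, and the diene `[CH2:6]=[C:4](F)/[CH:9]=[CH:3]\c1ccccc1`. C6-S1 and C3-S1 break, C6-C4 rises to a double bond, C9-C3 rises to a double bond, and C4-C9 drops to a single bond.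

The step drawn here, read from left to right, is a cheletropic loss of sulfur dioxide from a 3-sulfolene to a diene.

Next comes the forecast. The forecaster reasoned that the two breaking bonds were unequal. It reasoned that the phenyl group on C3 would spread the character developing at that carbon into the ring. The bare methylene end at C6 would have no such help. The forecaster expected a transition state with C3-S1 stretched further than C6-S1. For the height of the climb, the forecaster argued that two carbon-sulfur bonds would break with scant compensating bonding until the conjugation of the diene was set up. That should cost enthalpy, and the help from the phenyl group should lower the cost somewhat. The forecaster reasoned that the entropic gain would arrive only as the fragments separated, and that the stretching would be advanced by then. It concluded that the transition state would be central. It guessed one figure for the barrier and one length for each of the two bonds.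

Now to the calculation, and to the climb. For the energies, the level is ωB97M-V/def2-TZVP//B3LYP-D3(BJ)/def2-SVP in the gas phase and the energies are given in free energy (low modes after Grimme, 1 M), unless something else is named; a barrier is counted from the reactant at its lowest located minimum. The barrier in free energy (low modes after Grimme, 1 M) above the reactant at its lowest located minimum in the gas phase, always with the saddle point and the minima on both sides as optimised at B3LYP-D3(BJ)/def2-SVP, comes to 15.3 kcal/mol at B3LYP-D3(BJ)/def2-SVP, 18.2 kcal/mol at B3LYP/6-31G(d), 28.1 kcal/mol at PBE0-D3(BJ)/def2-TZVP, 25.5 kcal/mol at ωB97X-D/6-311+G(d,p) and 30.4 kcal/mol at ωB97M-V/def2-TZVP. The blind forecast of 30.0 kcal/mol for the barrier in free energy (low modes after Grimme, 1 M) above the reactant at its lowest located minimum at ωB97M-V/def2-TZVP//B3LYP-D3(BJ)/def2-SVP in the gas phase was 0.4 kcal/mol too low, which counts as a hit. Across the whole step the calculation has a reaction energy of 1.3 kcal/mol in free energy (low modes after Grimme, 1 M) between the separate, relaxed molecules of the two sides at ωB97M-V/def2-TZVP//B3LYP-D3(BJ)/def2-SVP in the gas phase.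

The medium comes next. Going from the gas phase to the SMD (solvation model based on density) continuum model of acetonitrile at B3LYP-D3(BJ)/def2-SVP, in electronic energy, moves the barrier, counted from the reactant at its lowest located minimum, by 0.7 kcal/mol, which counts as about the same. Going from the gas phase to the SMD (solvation model based on density) continuum model of toluene at B3LYP-D3(BJ)/def2-SVP, in electronic energy, moves the barrier, counted from the reactant at its lowest located minimum, by 0.2 kcal/mol, which counts as about the same.

Now turn to the geometry of the saddle point, one bond to sulfur at a time. On the methylene side the optimised structures have C6-S1 at 1.84 Å at the reactant end of the path and C6-S1 at 2.17 Å at the transition state. The forecast of 2.25 Å for C6-S1 was 0.08 Å too long, which counts as a hit. On the phenyl side the same structures have C3-S1 at 1.89 Å at the reactant end of the path and C3-S1 at 2.50 Å at the transition state. The forecast of 2.55 Å for C3-S1 was 0.05 Å too long, which counts as a hit. C3-S1 at the transition state, 2.50 Å, is longer than C6-S1, 2.17 Å.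

Lengths are one view of the bonds, and the electrons give another. Charges are IAO charges and bond orders are Wiberg bond orders in the IAO basis, at B3LYP-D3(BJ)/def2-SVP. The two bonds to sulfur stand at a C6-S1 bond order of 0.43 at the transition state and a C3-S1 bond order of 0.25. The carbon frame carries a C6-C4 bond order of 1.27, a C9-C3 bond order of 1.35 and a C4-C9 bond order of 1.47. Sulfur itself goes from S1 with a charge of 1.89 e at the reactant end of the path to S1 with a charge of 1.50 e at the transition state.

That leaves the question of how far the step has come at the saddle point. C6-S1 has covered 43% of the way to its product bond order, and C3-S1 has covered 64% of the way to its product bond order. The two breaking bonds have made 54% of their change in bond order on average, with a synchronicity of 0.80 at the transition state. Along the path the bonds change in one stage. The blind forecast that the transition state would be central holds: the transition state is central.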